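Which bonds have to be made and broken in `COc1ccc([C:3]2=[CH:1][O:2][C:8]2(C)C)cc1>>COc1ccc([C:3]([CH:1]=[O:2])=[C:8](C)C)cc1`? A sceptic reads the labels and takes nothing on trust. O2-C8 breaks, and it is the one bond on the drawing that is lost outright. No pair of atoms that stands apart on the left is joined on the right, so no new bond forms. The other bonds stay and change their drawn order: C1-C3 drops to a single bond, O2-C1 rises to a double bond, and C3-C8 rises to a double bond.

Count the ring on the left: C1, O2, C8 and C3 make four atoms. C3 carries the methoxyphenyl ring, C8 carries two methyl groups, and C1 carries one hydrogen. On the right the ring is gone. C1 and O2 now form an aldehyde group on C3, and C8 still holds both methyl groups.

The step drawn here, read from left to right, is a four-electron ring opening of a 2H-oxete.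

Now the terms in which the path is told: energies are given in electronic energy at B3LYP-D3(BJ)/def2-SVP in the gas phase, unless something else is named, and a barrier is counted from the minimum at the reactant end of the path. For the bonds, the bond orders are of Wiberg's kind, in the IAO basis. The path has a single stage.

The bond to watch is the one that has to go. How long is O2-C8 at a point on the climb, and what bond order does it keep there? In the calculation, 28% into the stretch of the path in which the bonds change, the electronic energy at B3LYP-D3(BJ)/def2-SVP in the gas phase stands at 19.3 kcal/mol above the minimum at the reactant end of the path; O2-C8 is 1.83 Å long (bond order 0.69).

A bond can pass the middle of its change at one place and the energy can crest at another, and neither place can be read off the drawing. At what point of the stretch is O2-C8 through the middle of its change? O2-C8 reaches half of its change at 53% of the stretch of the path in which the bonds change. And where does the transition state lie? The transition state comes at 58% of that stretch.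

That is a place on the way, and a sceptic asks for the bonds as well. How far has the bond change come at the transition state? Judged by how far the bond change has come at the transition state, 57% (under 40% early, over 60% late), the transition state is central; the per cent of the stretch says where it lies on the way, which is another measure.

What do the length and bond order of O2-C8 say at the crest? The calculation says that 58% into the stretch of the path in which the bonds change, the electronic energy at B3LYP-D3(BJ)/def2-SVP in the gas phase stands at 24.8 kcal/mol above the minimum at the reactant end of the path; O2-C8 is 2.08 Å long (bond order 0.42). The point at 58% of that stretch is not the path's end: its energy stands 44.5 kcal/mol above the minimum at the product end of the path. The calculation gives a reaction energy in electronic energy between the minima at the two ends of the path at B3LYP-D3(BJ)/def2-SVP in the gas phase that comes to -19.7 kcal/mol.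

How high is the barrier? The step carries a 24.8 kcal/mol barrier in electronic energy above the minimum at the reactant end of the path at B3LYP-D3(BJ)/def2-SVP in the gas phase. Beside it stands a 28.5 kcal/mol barrier in electronic energy above the minimum at the reactant end of the path at ωB97M-V/def2-TZVP//B3LYP-D3(BJ)/def2-SVP in the gas phase.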